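What can be read off the drawing before anything is computed? In `Fc1ccc([C:5]2=[C:9](F)[C:3](=[O:4])[C:6](=[O:7])[O:10]2)cc1>>[O+:7]#[C-:6].Fc1ccc([C:5](=[O:10])[C:9](F)=[C:3]=[O:4])cc1` the ring holds five atoms: O10, C6, C3, C9 and C5. Fluorine sits on C9, O4 on C3, O7 on C6, and the 4-fluorophenyl group on C5. Two bonds break, O10-C6 and C6-C3, and C6 leaves with O7 as carbon monoxide. In the drawn product O10-C5 rises to a double bond, C3-C9 rises to a double bond, C6-O7 rises to a triple bond, and C9-C5 drops to a single bond. What stays behind is `[O:4]=[C:3]=[C:9](F)[C:5](=[O:10])c1ccc(F)cc1`. The other member, `[O:7]=[C:6]1[O:10][C:5](C2CCC2)=[C:9](F)[C:3]1=[O:4]`, carries a cyclobutyl group on C5 and is the same in every other atom. C5 takes part in neither breaking bond, and it is bonded to O10, an atom that loses a bond.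

What should a change at that position do? The forecaster reasoned that the aryl ring would conjugate with the C5-C9 double bond in the reactant and would lose part of this in the transition state. It argued that the aryl group would lower the reactant more than the transition state. The cyclobutyl ring was thought to stabilise the reactant weakly and to give some help at the transition state. The forecaster judged that neither effect would be large with the group set off from the breaking bonds. The forecaster expected a small separation, with the cyclobutyl member reacting more easily.

Energies are given in electronic energy at ωB97M-V/def2-TZVP//B3LYP-D3(BJ)/def2-SVP in the gas phase and a barrier is counted from the reactant at its lowest located minimum, unless something else is named. The blind forecast that the cyclobutyl member would have the lower barrier holds: the barrier in electronic energy above the reactant at its lowest located minimum at ωB97M-V/def2-TZVP//B3LYP-D3(BJ)/def2-SVP in the gas phase for the 4-fluorophenyl member, 33.2 kcal/mol, is higher than that for the cyclobutyl member, 31.2 kcal/mol. As for the size of the separation, the blind forecast of 1.5 kcal/mol for the gap by which the cyclobutyl member would lie below the other, both barriers taken in electronic energy above the reactant at its lowest located minimum at ωB97M-V/def2-TZVP//B3LYP-D3(BJ)/def2-SVP in the gas phase, came out 0.5 kcal/mol too small, which counts as a hit. How far apart do the two members stand, then? The barrier in electronic energy above the reactant at its lowest located minimum at ωB97M-V/def2-TZVP//B3LYP-D3(BJ)/def2-SVP in the gas phase of the cyclobutyl member lies 2.0 kcal/mol below that of the 4-fluorophenyl member.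

What has to be known next is what each transition state looks like. By bond order is meant the Wiberg bond order in the IAO basis, by charge the IAO charge, at B3LYP-D3(BJ)/def2-SVP. O10 is bonded to C5, and O10-C6 is the bond to look at now. The calculation has O10-C6 at 2.24 Å at the transition state of the 4-fluorophenyl member, against O10-C6 at 2.21 Å at the transition state of the cyclobutyl member. And the bond between C6 and C3? C6-C3 at the transition state of the cyclobutyl member, 2.19 Å, is shorter than that bond at the transition state of the 4-fluorophenyl member, 2.25 Å. How do the two breaking bonds stand to each other in the cyclobutyl member? At the transition state of the cyclobutyl member, O10-C6 is further along than C6-C3. Where on the path do the saddle points lie? The transition state is late in both members. Do the atoms of the breaking bonds carry different charges there? The two members are about the same in the charge on O10, the charge on C6 and the charge on C3, all at the transition state.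

Where does the step end? The reaction energy in electronic energy between the separate, relaxed molecules of the two sides at ωB97M-V/def2-TZVP//B3LYP-D3(BJ)/def2-SVP in the gas phase for the 4-fluorophenyl member, 23.2 kcal/mol, is higher than that for the cyclobutyl member, 22.1 kcal/mol. Does the other level used here put the barriers in the same order? The barrier in electronic energy above the reactant at its lowest located minimum at B3LYP-D3(BJ)/def2-SVP in the gas phase for the cyclobutyl member, 31.9 kcal/mol, is lower than that for the 4-fluorophenyl member, 35.9 kcal/mol.

Does the C6-C3 distance go along with the barrier here?

In this pair the lower barrier in electronic energy above the reactant at its lowest located minimum at ωB97M-V/def2-TZVP//B3LYP-D3(BJ)/def2-SVP in the gas phase goes with the shorter C6-C3 distance at the transition state.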